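Groups at the reacting atoms, read off `CC(=O)OC[C@:6]12[CH:2]=[CH:7][C@H:10]([CH2:5][CH2:8]1)[C:11](C#N)=[C:1]2C#N>>CC(=O)OC[c:6]1[cH:2][cH:7][cH:10][c:11](C#N)[c:1]1C#N.[CH2:5]=[CH2:8]`: bridgehead C6 carries a methylene that bears the acetate ester, and the other bridgehead, C10, carries a hydrogen. As drawn, from left to right, this step is a retro-Diels-Alder loss of an alkene from a bicyclooctadiene to an arene.

The reactant has three bridges of two carbons each, all running from C6 to C10. One bridge, C2 and C7, is a carbon-carbon double bond with a hydrogen on each carbon; C2 stands on C6 and C7 on C10. A second bridge, C1 and C11, is also a double bond, and each of its carbons carries a cyano group; C1 stands on C6 and C11 on C10. The third bridge is saturated: two methylene carbons, with C8 attached to C6 and C5 attached to C10. Each bridgehead is therefore joined to one carbon of every bridge, and C6 has no hydrogen.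

Two bonds break: C6-C8 and C10-C5. No pair of atoms that is unbonded in the reactant gets joined. C5-C8 rises to a double bond, and those two methylene carbons make up ethene. C6-C2, C6-C1, C7-C10 and C10-C11 gain double-bond character, while C2-C7 and C11-C1 lose double-bond character. The ester and both cyano groups take part in no bond change. New in the other product is a six-membered benzene ring, with the ester-bearing methylene on C6 and cyano groups on the neighbouring ring carbons C1 and C11.

Counted from the reactant at its lowest located minimum: electronic energies, gas phase, geometries from B3LYP-D3(BJ)/def2-SVP throughout. The barrier of this step: 33.8 kcal/mol at M06-2X/def2-TZVP; 37.0 kcal/mol at ωB97M-V/def2-TZVP; the move, +3.2 kcal/mol. Of its class 112 steps are computed alike: for them that move has a median of +3.2 kcal/mol, and eight of ten lie between +2.9 kcal/mol and +3.5 kcal/mol: this step lies inside that span. A next step of this class computed alike: its barrier at M06-2X/def2-TZVP plus the class's median, give or take 0.3 kcal/mol, is what to expect at ωB97M-V/def2-TZVP: it held in eight of ten or more of these steps. For this step too the sum came within the allowance: 37.0 kcal/mol, 0.0 kcal/mol from its barrier at ωB97M-V/def2-TZVP; without the median added the miss is 3.2 kcal/mol; this step is one of the 112 steps counted.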